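`C[N-:1][N+:4]#[C:8]C(F)(F)F.C/[CH:9]=[CH:6]/C=O>>C[N:1]1[N:4]=[C:8](C(F)(F)F)[C@@H:9](C)[C@@H:6]1C=O`

`C[N-:1][N+:4]#[C:8]C(F)(F)F.C/[CH:9]=[CH:6]/C>>C[N:1]1[N:4]=[C:8](C(F)(F)F)[C@@H:9](C)[C@@H:6]1C`

One class holds both reactions shown: taken from left to right as drawn, either one is a 1,3-dipolar cycloaddition of a nitrile imine to an alkene.

The formyl member and the methyl member start from the same nitrile imine, `C[N-:1][N+:4]#[C:8]C(F)(F)F`: a chain of C8, N4 and N1, with a trifluoromethyl group on C8, a methyl group on N1, a positive formal charge on N4 and a negative one on N1. Its partner on the left-hand side is an alkene with the double bond C9-C6 and a methyl group on C9. In the formyl member that alkene is `C/[CH:9]=[CH:6]/C=O`, and in the methyl member it is `C/[CH:9]=[CH:6]/C`. The right-hand side of each reaction is a single molecule with a five-membered ring of N1, N4, C8, C9 and C6. Two bonds are new there: C8-C9 and N1-C6. C9-C6 drops to a single bond, the triple bond between N4 and C8 is drawn as a double bond, and the formal charges on N1 and N4 are gone. The one group that changes stands on C6: a formyl group in the formyl member, a methyl group in the methyl member. C6 is one of the atoms whose bonds change, so the group sits directly on such an atom on the left-hand side, and on the right-hand side it sits on the ring carbon bonded to N1.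

Lower means further towards the negative; at 1.0 kcal/mol or less apart, two reaction energies are too close to call; the four reaction energies are computed at B3LYP-D3(BJ)/def2-SVP for the gas phase; either member's reaction energy is a difference between the separate, relaxed molecules of the two sides: right-hand side less left-hand side; the same structures, optimised at B3LYP-D3(BJ)/def2-SVP, are used for both kinds of energy, and the harmonic frequencies come from that level; the zero-point-corrected energy of a molecule is its electronic energy together with what its harmonic vibrations hold at absolute zero. The formyl member's reaction energy in electronic energy amounts to -64.3 kcal/mol, the methyl member's to -71.1 kcal/mol, so that the methyl member lies 6.8 kcal/mol lower. Taken in the zero-point-corrected energy, the reaction energy is -59.7 kcal/mol in the formyl member's case and -66.0 kcal/mol in the methyl member's, so that the methyl member lies 6.3 kcal/mol lower. The methyl member's reaction energy less the formyl member's equals the energy of an exchange on paper, in which the methyl member's reaction runs forwards and the formyl member's backwards. On going from electronic energy to the zero-point-corrected energy the reaction energy of the formyl member shifts by +4.6 kcal/mol, the one of the methyl member by +5.1 kcal/mol; the difference between the two changes by 0.5 kcal/mol, from -6.8 kcal/mol to -6.3 kcal/mol. The count for this class covers 178 pairs built from 213 reactions: by size, reaction energies shift by 5.2 kcal/mol in the median and differences change by 0.3 kcal/mol; eight in ten differences change by no more than 0.5 kcal/mol; ranking is possible in electronic energy for 123 pairs: in the zero-point-corrected energy the ranking comes out the same in 117, opposite in none, too close to call in 6; this pair is one of the pairs counted for the class. Given a further pair from this class, the difference in electronic energy serves as the estimate in the zero-point-corrected energy, to within 0.5 kcal/mol eight times out of ten; in 117 of the 123 ranked pairs the lower member stays the same; for a single reaction energy the median shift is 5.2 kcal/mol: at least twice a difference's 0.3 kcal/mol; the accuracy of the harmonic treatment is not what these counts test. The rule, applied to this pair, misses by 0.5 kcal/mol, within the 0.5 kcal/mol allowed; the ranking is the same both times: the methyl member lies lower in electronic energy and in the zero-point-corrected energy.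

How often such an estimate holds was counted on some computed cases of the class; for further cases it may hold less often.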